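Let us put the drawing on the board and look at what stands around the sulfur: `C[C:1](C)([S@@+:9](c1ccccc1F)[CH2-:7])[CH3:5]>>Fc1ccccc1[S:9][CH3:7].C[C:1](C)=[CH2:5]`. S9 carries a positive formal charge and three carbon groups. One is a phenyl ring with a fluorine on the ring carbon next to the one bound to sulfur. One is the methylene C7, which carries a negative formal charge. The third is C1, the central carbon of a tert-butyl group. C5 is one of the three methyl carbons on C1, and H5 is one of the hydrogens on C5. We can trace a chain of atoms from H5 through C5, C1 and S9 to C7, all in the same molecule.

As drawn, from left to right, this step is an alpha',beta elimination of a free sulfonium ylide over five centres, the ylide carbon taking the beta hydrogen, giving an alkene and a sulfide.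

Reading across the arrow, H5-C7 forms, H5-C5 and C1-S9 break, and C5-C1 rises to a double bond. On the right, S9 is neutral and keeps the ring and C7, which is now a methyl group.

We have the saddle point and the minima on both sides optimised at B3LYP-D3(BJ)/def2-SVP in the gas phase. Every other level we look at is a single point on those structures. How high is the saddle point above the ylide? How far does that number differ from level to level, and what does each level give for the whole step? We take the level with the other basis set next, and then the level with the other functional.

Unless something else is named, an energy here is an electronic energy at B3LYP-D3(BJ)/def2-SVP in the gas phase and a barrier is counted from the reactant at its lowest located minimum. Our starting value on the board is a barrier of 9.2 kcal/mol at B3LYP-D3(BJ)/def2-SVP in the gas phase, in electronic energy, above the reactant at its lowest located minimum. For the whole step, from the ylide to the sulfide and the alkene, the calculation gives a -31.9 kcal/mol reaction energy at B3LYP-D3(BJ)/def2-SVP in the gas phase, in electronic energy, between the separate, relaxed molecules of the two sides.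

Now we change the basis set and leave the structures alone. The single point on the saddle point and the reactant returns a barrier of 12.9 kcal/mol at B3LYP-D3(BJ)/def2-TZVP//B3LYP-D3(BJ)/def2-SVP in the gas phase, in electronic energy, above the reactant at its lowest located minimum. Beside it we write a -31.2 kcal/mol reaction energy at B3LYP-D3(BJ)/def2-TZVP//B3LYP-D3(BJ)/def2-SVP in the gas phase, in electronic energy, between the separate, relaxed molecules of the two sides. With B3LYP-D3(BJ)/def2-SVP as the reference, B3LYP-D3(BJ)/def2-TZVP//B3LYP-D3(BJ)/def2-SVP gives a barrier, counted from the reactant at its lowest located minimum, that is 3.7 kcal/mol higher, in electronic energy in the gas phase.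

That leaves the other functional, on the same basis set and the same structures. Here the saddle point stands at a barrier of 18.8 kcal/mol at ωB97X-D/def2-TZVP//B3LYP-D3(BJ)/def2-SVP in the gas phase, in electronic energy, above the reactant at its lowest located minimum. For the whole step we add a -31.0 kcal/mol reaction energy at ωB97X-D/def2-TZVP//B3LYP-D3(BJ)/def2-SVP in the gas phase, in electronic energy, between the separate, relaxed molecules of the two sides to the board. With B3LYP-D3(BJ)/def2-SVP as the reference, ωB97X-D/def2-TZVP//B3LYP-D3(BJ)/def2-SVP gives a barrier, counted from the reactant at its lowest located minimum, that is 9.6 kcal/mol higher, in electronic energy in the gas phase.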